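Which bonds change in `CO[C:5]1=[CH:6]C[CH:9]=[CH:1]1.N#C[C:7]#[CH:8]>>CO[C:5]1=[CH:1][C@H:9]2C[C@@H:6]1[CH:8]=[C:7]2C#N`, and what barrier does this step have?

The step drawn here, read from left to right, is a Diels-Alder reaction with an alkyne as the dienophile.

The bonds to be made are C6-C8 and C9-C7, and no bond has to break. C5-C1 rises to a double bond, C6-C5 and C1-C9 each drop to a single bond, and C8-C7 drops from a triple to a double bond.

The diene is a five-membered carbon ring made up of C5, C6, C9, C1 and one methylene group. C6 is double-bonded to C5 and C9 to C1, while a single bond joins C5 and C1, so the diene runs C6, C5, C1, C9. A methoxy group sits on C5, and C6, C1 and C9 each carry one hydrogen. The methylene group links the two diene ends, C6 and C9, which are the atoms that take up the new bonds.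

The dienophile is cyanoacetylene, whose alkyne carbons are C7 and C8. C7 bears the cyano group and C8 bears a hydrogen. The cyano-bearing C7 bonds to C9, the diene end next to C1, and the hydrogen-bearing C8 bonds to C6, the diene end next to the methoxy-bearing C5.

At the saddle point the reacting atoms C6, C5, C1, C9, C7 and C8 form a ring of six atoms.

The product holds a new six-membered carbon ring, closed by C6-C8 and C9-C7, and the methylene group now bridges C6 and C9 across it. C5 keeps the methoxy group and C7 the cyano group, each on a double bond, while C6 and C9 are now bridgehead carbons bearing one hydrogen each.

Gas phase, electronic energies, barriers from the separated molecules; the geometries come from B3LYP-D3(BJ)/def2-SVP.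

Between B3LYP-D3(BJ)/def2-SVP and ωB97M-V/def2-TZVP this step's barrier moves by +7.1 kcal/mol: from 9.2 kcal/mol to 16.3 kcal/mol.

Of its class 78 steps are computed alike: for them that move has a median of +5.5 kcal/mol, and eight of ten lie between +3.9 kcal/mol and +7.8 kcal/mol: this step lies inside that span.

In eight of ten or more of these steps the class's median, added to the barrier at B3LYP-D3(BJ)/def2-SVP, gave the barrier at ωB97M-V/def2-TZVP to within 2.3 kcal/mol: on a next step of the class computed alike allow for that much.

On this step itself 9.2 kcal/mol with the median added gives 14.7 kcal/mol, 1.6 kcal/mol from the 16.3 kcal/mol at ωB97M-V/def2-TZVP: within that allowance.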